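`Br/[CH:7]=[CH:9]/[CH:5]=[CH2:6].[CH2:3]=[CH2:8]`

Six carbon atoms, C7, C9, C5, C6, C3 and C8, make up the ring of reacting atoms at the saddle point. Four of them come from the bromodiene `Br/[CH:7]=[CH:9]/[CH:5]=[CH2:6]`, in which C7 bears the bromine and C6 is the methylene end. The other two come from ethene, `[CH2:3]=[CH2:8]`. The drawn structures fix what must happen. C6-C3 forms and C7-C8 forms, so the two chain ends of the diene are tied to the two carbons of ethene. C6-C5 drops to a single bond, C9-C7 drops to a single bond, and C3-C8 drops to a single bond. C5-C9 rises to a double bond. The product `Br[C@@H:7]1[CH:9]=[CH:5][CH2:6][CH2:3][CH2:8]1` is a cyclohexene whose bromine stands on C7, next to the new double bond.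

The saddle point and the minima on both sides of it were optimised at B3LYP-D3(BJ)/def2-SVP; every other level enters as a single point on those structures. How high is the climb from diene and ethene to the saddle point, and how does the answer depend on the level that is named with it? A convention is needed before any energy: barriers are counted from the separated molecules; unless something else is named they are given in electronic energy, in the gas phase, at B3LYP-D3(BJ)/def2-SVP. For the geometry's own level the calculation finds a barrier of 15.3 kcal/mol in electronic energy above the separated molecules at B3LYP-D3(BJ)/def2-SVP in the gas phase. The step ends with a reaction energy in electronic energy between the separate, relaxed molecules of the two sides at B3LYP-D3(BJ)/def2-SVP in the gas phase that comes to -49.8 kcal/mol.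

What does the level named next give on the same structures? The single points yield a barrier of 22.3 kcal/mol in electronic energy above the separated molecules at B3LYP/6-31G(d)//B3LYP-D3(BJ)/def2-SVP in the gas phase. Set against the geometry's own level, in electronic energy in the gas phase, the change from B3LYP-D3(BJ)/def2-SVP to B3LYP/6-31G(d)//B3LYP-D3(BJ)/def2-SVP raises the barrier, counted from the separated molecules, by 7.0 kcal/mol. Across the whole step this level has a reaction energy in electronic energy between the separate, relaxed molecules of the two sides at B3LYP/6-31G(d)//B3LYP-D3(BJ)/def2-SVP in the gas phase that comes to -44.7 kcal/mol.

The third level comes next. Its single points lead to a barrier of 18.2 kcal/mol in electronic energy above the separated molecules at B3LYP-D3(BJ)/def2-TZVP//B3LYP-D3(BJ)/def2-SVP in the gas phase, and the product side is reached with a reaction energy in electronic energy between the separate, relaxed molecules of the two sides at B3LYP-D3(BJ)/def2-TZVP//B3LYP-D3(BJ)/def2-SVP in the gas phase that comes to -43.0 kcal/mol. As for the shift, in electronic energy in the gas phase, the change from B3LYP-D3(BJ)/def2-SVP to B3LYP-D3(BJ)/def2-TZVP//B3LYP-D3(BJ)/def2-SVP raises the barrier, counted from the separated molecules, by 2.9 kcal/mol.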